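Which bonds are made and broken between the labelled atoms of `COC(=O)[C@:4]12C[C@](C)(C(F)(F)F)[C@H:3]([CH:9]=[CH:7]1)[O:6][C:8]2=O>>COC(=O)[C:4]1=[CH:7][CH:9]=[CH:3][C@@](C)(C(F)(F)F)C1.O=[C:8]=[O:6]`?

As drawn, from left to right, this step is a retro-Diels-Alder loss of carbon dioxide from the bicyclic adduct of a 2-pyrone and an alkene.

Two bonds break, C4-C8 and C3-O6, and none forms between atoms that were apart. Three further bonds increase their drawn order on the way to the products: C4-C7 rises to a double bond, C9-C3 rises to a double bond, and O6-C8 rises to a double bond. C7-C9 drops to a single bond.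

How is the reactant built? In `COC(=O)[C@:4]12[CH:7]=[CH:9][C@H:3]([O:6][C:8]1=O)[C@@](C)(C(F)(F)F)C2` two bridgehead carbons, C4 and C3, are joined by three bridges of two atoms each. One bridge is the double bond between C7 and C9, with C7 on C4 and C9 on C3. Another is the pair C8 and O6: C8 is a carbonyl carbon bound to C4, and O6 is bound to C3. The third is a methylene group on C4 and a quaternary carbon on C3.

What sits at the reacting atoms? C4 carries the methyl ester group and no hydrogen. C3, C7 and C9 carry one hydrogen each. The quaternary carbon next to C3 bears a methyl group and a trifluoromethyl group.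

What is new in the products? The carbocycle `COC(=O)[C:4]1=[CH:7][CH:9]=[CH:3][C@@](C)(C(F)(F)F)C1` is a single six-membered ring with two double bonds. In it, the ester group stands on the doubly bonded C4, and C3 is a doubly bonded carbon. The molecule `O=[C:8]=[O:6]` holds C8, O6 and the former carbonyl oxygen.

Counted from the reactant at its lowest located minimum: electronic energies, gas phase, geometries from B3LYP-D3(BJ)/def2-SVP throughout. Between B3LYP-D3(BJ)/def2-SVP and B3LYP-D3(BJ)/def2-TZVP this step's barrier moves by -2.1 kcal/mol: from 29.6 kcal/mol to 27.5 kcal/mol. For that change the class's median is -2.4 kcal/mol over 244 steps computed alike; eight of ten lie between -3.0 kcal/mol and -1.9 kcal/mol; this step lies inside that span. For a next step computed alike expect the barrier at B3LYP-D3(BJ)/def2-TZVP within 0.6 kcal/mol of its barrier at B3LYP-D3(BJ)/def2-SVP plus the class's median: the sum lay that near in eight of ten or more of the steps counted. Taken as it is, this step's barrier at B3LYP-D3(BJ)/def2-SVP misses the one at B3LYP-D3(BJ)/def2-TZVP by 2.1 kcal/mol; with the median added it reads 27.2 kcal/mol and misses by 0.3 kcal/mol: within the allowance. The 244 steps counted include this step. With the geometries unchanged, a better level, ωB97M-V/def2-TZVP, gives this step a barrier of 36.4 kcal/mol.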